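`C[S:5](C)=O.C[C:1](=[O:4])[O:7][OH:9]`

Four bonds have to be made or broken, S5-O9, H9-O4, O9-H9 and O9-O7, and they stand in this reaction: `C[S:5](C)=O.C[C:1](=[O:4])[O:7][OH:9]>>C[S:5](C)(=O)=[O:9].C[C:1]([OH:4])=[O:7]`

As drawn, from left to right, this step is an oxidation of a sulfoxide to a sulfone by a peracid. The barrier is computed for the neutral sulfoxide and the neutral peracid in the gas phase, so it gives no rate, and this step alone does not show how a sulfoxide compares with its sulfide.

What are the two molecules? The sulfoxide is dimethyl sulfoxide, `C[S:5](C)=O`: S5 bears two methyl groups and one oxygen. The peracid is peracetic acid, `C[C:1](=[O:4])[O:7][OH:9]`: C1 carries a methyl group, a double bond to O4 and a single bond to O7, and O7 is joined to O9, which bears H9.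

Which bonds change? At the sulfur, S5-O9 forms. In the peroxide link, O9-O7 breaks, and O9-H9 breaks as well. At the carbonyl oxygen, H9-O4 forms, C1-O4 drops to a single bond, and O7-C1 rises to a double bond.

What is new in the products? S5 bears two oxygens in the sulfone `C[S:5](C)(=O)=[O:9]`, and acetic acid, `C[C:1](=[O:7])[OH:4]`, has the former H9 on O4 and O7 as its carbonyl oxygen.

In this class two molecules meet at the saddle point; level, geometries and harmonic frequencies: B3LYP-D3(BJ)/def2-SVP; ideal gases, 298.15 K, 1 atm each; barriers count from the separated molecules. The Gibbs free energy of activation is the electronic barrier plus the changes in zero-point energy and thermal enthalpy, plus the entropy term, which is minus the temperature times the change in entropy. In electronic energy the barrier is 6.2 kcal/mol, in free energy 16.6 kcal/mol: this step's correction comes to +10.4 kcal/mol. +10.4 kcal/mol is the entropy term by itself: where two molecules moved and turned freely, one unit does so at the saddle point, and the rest has become vibration. +11.0 kcal/mol is the median correction over 53 of the class's steps, and +10.4 kcal/mol to +11.7 kcal/mol holds four in five of them; the step told here lies at the lower end of that range. The rule to carry over: electronic barrier plus 11.0 kcal/mol gives the barrier in free energy, within 0.7 kcal/mol for at least four in five counted steps. For this step the sum is 17.2 kcal/mol, the computed barrier 16.6 kcal/mol: a gap of 0.6 kcal/mol, inside the margin.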